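Two bonds have to be made in `CCOC(=O)[C:5]#[N+:8][O-:1].C[C:4]#[C:2]C>>CCOC(=O)[c:5]1[n:8][o:1][c:2](C)[c:4]1C`: C5-C4 and O1-C2. As drawn, none has to be broken outright. As drawn, from left to right, this step is a 1,3-dipolar cycloaddition of a nitrile oxide to an alkyne.

Take the two reactants in turn. In `CCOC(=O)[C:5]#[N+:8][O-:1]` the carbon C5 carries the ester group and is triply bonded to N8. N8 bears a formal positive charge and is bonded in turn to O1, which bears a formal negative charge. The chain of C5, N8 and O1 thus has two open ends, C5 and O1. In `C[C:4]#[C:2]C` the carbons C4 and C2 are joined by a triple bond, and each carries a methyl group, so the two ends of this alkyne are alike as drawn. C5 takes C4 as its partner, and O1 takes C2.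

The drawn product `CCOC(=O)[c:5]1[n:8][o:1][c:2](C)[c:4]1C` holds a five-membered ring, with the atoms in the sequence O1, C2, C4, C5, N8. The ester group remains on C5, and a methyl group remains on each of C2 and C4. C5-N8 and C4-C2 are triple bonds on the left and ring bonds on the right, and N8-O1 is a ring bond there as well. The formal charges on N8 and O1 are gone from the drawing, and every atom of the two reactants is present in the product. The structures tell which atoms are joined; the heights along the path and the place of the saddle point are left to the calculation.

The setting, unless another is named: electronic energy, B3LYP-D3(BJ)/def2-SVP, the gas phase, with a barrier measured from the complex of the two partners. The charges are IAO charges and the bond orders are of Wiberg's kind, in the IAO basis.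

In the calculation, the atoms to look at are the pairs C5, C4 and O1, C2: at 1% of the stretch of the path in which the bonds change, the electronic energy at B3LYP-D3(BJ)/def2-SVP in the gas phase is 15.1 kcal/mol above the complex of the two partners, with C5-C4 at 2.54 Å (bond order 0.07), O1-C2 at 2.61 Å (0.05).

Where does the transition state lie on the way to C5-C4 and O1-C2? The transition state is reached at 21% of the stretch of the path in which the bonds change.

How high is the barrier to joining C5 to C4 and O1 to C2? The calculation gives a 19.2 kcal/mol barrier in electronic energy above the complex of the two partners at B3LYP-D3(BJ)/def2-SVP in the gas phase. Beside it stands a 21.8 kcal/mol barrier in electronic energy above the complex of the two partners at ωB97M-V/def2-TZVP//B3LYP-D3(BJ)/def2-SVP in the gas phase.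

How far have the forming bonds C5-C4 and O1-C2 come at the transition state? Early or late is judged here by the bond orders: on average the two forming bonds have come 18% of their way at the transition state (early under 40%, late over 60%), which makes it early; the place on the way, in per cent of the stretch, is a second measure. Along the path the bonds change in one stage.

Attention returns, on the computed path, to C5-C4 and O1-C2: at 50% of the stretch of the path in which the bonds change, the electronic energy at B3LYP-D3(BJ)/def2-SVP in the gas phase is 4.5 kcal/mol above the complex of the two partners, with C5-C4 at 1.89 Å (bond order 0.71), O1-C2 at 2.13 Å (0.47).

From the point at 50% of that stretch the energy has 79.1 kcal/mol yet to fall to the minimum at the product end of the path. The step has a reaction energy of -74.6 kcal/mol in electronic energy between the minima at the two ends of the path at B3LYP-D3(BJ)/def2-SVP in the gas phase.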